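Acetic acid `CC(=O)O` and the methyl-substituted aziridine `CC1CN1` are drawn as reacting in one step to the single product `CCCN1OC1(C)O`: `C[C:5](O)=[O:3].C[CH:7]1C[NH:6]1>>C[C:5]1(O)[O:3][N:6]1C[CH2:7]C`. How high is the barrier of this step, and what is its reaction energy? For the convention, barriers are counted from the separate reactants, each as the data set optimised it on its own; unless something else is named they are given in electronic energy, in the gas phase, at B3LYP-D3/TZVP. The energies are the RGD1 data set's own, at B3LYP-D3/TZVP; the set assigned the saddle point to this reaction with a trained classifier and reports no path followed from it at a DFT level; bond orders and charges are ours, at B3LYP-D3(BJ)/def2-SVP on the data set's geometries.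

Which bonds change? In the reactants N6 sits in a three-membered ring with C7 and a methylene carbon, and it carries H6. C5 is the carboxyl carbon, doubly bonded to O3. In the product N6 keeps the methylene carbon only, so the old ring is open. C7-N6 breaks and N6-H6 breaks. C7-H6 forms, which turns the former ring carbons and the methyl group into a propyl chain on nitrogen. C5-N6 forms and N6-O3 forms, so a new three-membered ring of C5, O3 and N6 closes. C5-O3 drops to a single bond.

What would one expect for the height of the barrier? The forecaster reasoned that nothing in the reactants is strongly polarised toward this outcome. It thought that the nitrogen is a weak nucleophile and that the carboxyl carbon is a weak electrophile. The shift of hydrogen from nitrogen to carbon was expected to be a poor one. The forecaster argued that breaking two strong bonds at once while a three-membered ring closes should cost very much energy.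

The calculation gives a barrier of 67.3 kcal/mol in electronic energy at B3LYP-D3/TZVP in the gas phase (above the separate reactants, each as the data set optimised it on its own). On the height, the blind forecast of 72.0 kcal/mol for the barrier in electronic energy at B3LYP-D3/TZVP in the gas phase (above the separate reactants, each as the data set optimised it on its own) came out 4.7 kcal/mol too high.

How do the two carbon-nitrogen bonds stand at the saddle point? The forecaster pictured a transition state in which the aziridine opening would be advanced, and it expected the new bond to the carboxyl carbon to be only partly made. The forming contact should therefore still be long, and the breaking bond should be clearly stretched.

For the forming bond the calculation gives a C5-N6 distance of 1.57 Å at the transition state, and for the breaking one a C7-N6 distance of 1.93 Å. On the forming bond, the forecast of 1.95 Å for C5-N6 came out 0.38 Å too long. On the breaking bond, the forecast of 2.15 Å for C7-N6 came out 0.22 Å too long.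

How far has each bond come in bond order? Here charges are IAO charges and bond orders are Wiberg bond orders in the IAO basis, at B3LYP-D3(BJ)/def2-SVP on the data set's geometries. On the bond to the carboxyl carbon, C5-N6 stands at 81% of its change in bond order at the transition state, and on the opening ring bond, C7-N6 stands at 65% of its change in bond order. The hydrogen H6 has two partners at the saddle point: N6-H6 stands at 51% of its change in bond order, and C7-H6 stands at 48% of its change in bond order. In distances the calculation places H6 with an N6-H6 distance of 1.28 Å and a C7-H6 distance of 1.32 Å.

And the closure of the new ring? The calculation gives an N6-O3 distance of 2.10 Å, and N6-O3 stands at 34% of its change in bond order. Within the new ring, at the transition state, N6-O3 is less advanced than C5-N6. The carbonyl bond shows a bond order of 1.26 for C5-O3 at the transition state.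

What kind of transition state is this as a whole? Over the five bonds, the several forming and breaking bonds have made 56% of their change in bond order on average, and this is a central transition state. The calculation also gives a synchronicity of 0.85 at the transition state.

Where does the product stand in energy? The calculation gives a reaction energy of 24.0 kcal/mol in electronic energy at B3LYP-D3/TZVP in the gas phase (between the molecules of the two sides, each as the data set optimised it on its own). For the way back it gives a reverse barrier of 43.3 kcal/mol in electronic energy at B3LYP-D3/TZVP in the gas phase (above the product as the data set optimised it on its own).

The answer: a barrier of 67.3 kcal/mol in electronic energy at B3LYP-D3/TZVP in the gas phase (above the separate reactants, each as the data set optimised it on its own); a reaction energy of 24.0 kcal/mol in electronic energy at B3LYP-D3/TZVP in the gas phase (between the molecules of the two sides, each as the data set optimised it on its own). A second calculation, at the more reliable ωB97M-V/def2-TZVP//B3LYP-D3(BJ)/def2-SVP and with each molecule at its lowest located minimum, gives this step a forward barrier of 78.2 kcal/mol.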